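Trust the drawing first, and nothing beyond it. `COC(OC)[C:5]#[N+:7][N-:1]/[CH:3]=[CH:8]/C>>COC(OC)[C:5]1=[N:7][N:1]=[CH:3][C@H:8]1C` On the left, C5 carries a carbon with two methoxy groups on it, and C5 is drawn with a triple bond to N7. N7 bears the formal positive charge, and its neighbour N1 bears the formal negative charge. N1 is joined to C3, and C3 is joined by a double bond to C8. C3 carries one hydrogen. C8 carries a methyl group and one hydrogen. So the open chain runs C5, N7, N1, C3, C8, with a group on each end atom.

On the right, C5-C8 forms, and it closes a five-membered ring made of those same atoms. In that ring C5 lies next to N7 and C8, and C3 lies next to N1 and C8. N1-C3 rises to a double bond. C3-C8 drops to a single bond. C5-N7 is drawn triple on the left and double on the right. The formal charges on N7 and N1 are gone from the right-hand drawing, and C8 is drawn as a stereocentre.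

The step drawn here, read from left to right, is a 1,5-electrocyclisation of an N-vinyl nitrile imine.

A drawing is silent on energy. Let the terms of every number be plain: the setting, unless another is named: electronic energy, B3LYP-D3(BJ)/def2-SVP, the gas phase, with a barrier measured from the minimum at the reactant end of the path. By bond order is meant the Wiberg bond order in the IAO basis. Along the path the bonds change in one stage.

Where on that stretch does the top of the climb sit? The transition state is reached at 30% of the stretch of the path in which the bonds change. What separates C5 from C8 at that spot? The point at 30% of the stretch of the path in which the bonds change has an electronic energy at B3LYP-D3(BJ)/def2-SVP in the gas phase of 16.7 kcal/mol above the minimum at the reactant end of the path, with 2.40 Å for C5-C8 (bond order 0.32). How does that height read as a barrier? The calculation finds a barrier of 16.7 kcal/mol at B3LYP-D3(BJ)/def2-SVP in the gas phase, in electronic energy, above the minimum at the reactant end of the path. Beside it stands a barrier of 14.1 kcal/mol at ωB97M-V/def2-TZVP//B3LYP-D3(BJ)/def2-SVP in the gas phase, in electronic energy, above the minimum at the reactant end of the path.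

Can that transition state be called early, or is such a label too cheap? Judged by how far the bond change has come at the transition state, 26% (under 40% early, over 60% late), the transition state is early; the per cent of the stretch says where it lies on the way, which is another measure. And where does C5-C8 pass the midpoint of its own change? C5-C8 is half changed at 48% of the stretch of the path in which the bonds change. How short is C5-C8 near the close of the stretch, and what is its bond order there? The point at 96% of the stretch of the path in which the bonds change has an electronic energy at B3LYP-D3(BJ)/def2-SVP in the gas phase of 14.1 kcal/mol below the minimum at the reactant end of the path, with 1.65 Å for C5-C8 (bond order 0.94). From the point at 96% of that stretch the energy has 23.8 kcal/mol yet to fall to the minimum at the product end of the path. The step as a whole has a reaction energy of -37.9 kcal/mol at B3LYP-D3(BJ)/def2-SVP in the gas phase, in electronic energy, between the minima at the two ends of the path. This step's reaction energy is better taken from ωB97M-V/def2-TZVP, which on the same geometries gives -49.9 kcal/mol.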